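Start with the groups on the reacting atoms in `c1ccc([C:7]#[N+:8][S-:5])cc1.C/[CH:4]=[CH:1]\c1ccoc1>>C[C@H:4]1[C:7](c2ccccc2)=[N:8][S:5][C@H:1]1c1ccoc1`. C7 carries a phenyl ring and is bonded to N8, and N8 in turn is bonded to S5. On the alkene, C4 carries a methyl group and C1 carries a furan ring. C7-C4 forms, S5-C1 forms, C4-C1 drops to a single bond, and C7-N8 drops to a double bond. The drawn product holds a five-membered ring of three carbons, one nitrogen and one sulfur. As drawn, from left to right, this step is a 1,3-dipolar cycloaddition of a nitrile sulfide to an alkene.

The forecaster reasoned that a nitrile sulfide was a high-energy, weakly stabilized dipole, so its additions should have low intrinsic barriers. The forecaster thought that the electron-rich alkene would match this dipole reasonably well. The cis alkene was expected to temper both the barrier lowering and the energy released, since it would give up its conjugation to the furan in the product. The forecaster reasoned that trading the pi bond of the alkene and the pi system of the dipole for two new sigma bonds should be strongly downhill, with a carbon-nitrogen double bond kept.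

For the numbers that come now, the level is ωB97M-V/def2-TZVP//B3LYP-D3(BJ)/def2-SVP in the gas phase, the energies are given in electronic energy and a barrier is counted from the separated molecules, unless something else is named. The calculation finds a barrier that comes to 11.6 kcal/mol above the separated molecules, in electronic energy at ωB97M-V/def2-TZVP//B3LYP-D3(BJ)/def2-SVP in the gas phase. On that number, the blind forecast of 13.0 kcal/mol for the barrier in electronic energy above the separated molecules at ωB97M-V/def2-TZVP//B3LYP-D3(BJ)/def2-SVP in the gas phase was 1.4 kcal/mol too high, which counts as a hit.

A chemist planning a reaction will meet this saddle point under several other figures. Next along the line comes a barrier that comes to 12.5 kcal/mol above the separated molecules, in electronic energy with zero-point energy at ωB97M-V/def2-TZVP//B3LYP-D3(BJ)/def2-SVP in the gas phase. Then comes a barrier that comes to 12.1 kcal/mol above the separated molecules, in enthalpy at ωB97M-V/def2-TZVP//B3LYP-D3(BJ)/def2-SVP in the gas phase. The figure tied to how fast a step goes is the difference between the saddle point and the starting point once temperature is counted in. The same saddle point stands at a barrier that comes to 25.5 kcal/mol above the separated molecules, in free energy (harmonic, 1 atm) at ωB97M-V/def2-TZVP//B3LYP-D3(BJ)/def2-SVP in the gas phase. The soft vibrations get their own treatment in a barrier that comes to 26.3 kcal/mol above the separated molecules, in free energy (low modes after Grimme, 1 atm) at ωB97M-V/def2-TZVP//B3LYP-D3(BJ)/def2-SVP in the gas phase. For the standard state, the count lands on a barrier that comes to 23.6 kcal/mol above the separated molecules, in free energy (harmonic, 1 M) at ωB97M-V/def2-TZVP//B3LYP-D3(BJ)/def2-SVP in the gas phase. Its companion with the treated low modes is a barrier that comes to 24.4 kcal/mol above the separated molecules, in free energy (low modes after Grimme, 1 M) at ωB97M-V/def2-TZVP//B3LYP-D3(BJ)/def2-SVP in the gas phase.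

So far every barrier here starts from the separated molecules. The two partners can meet first in a complex, and that minimum is a second place to start. Counted from there, the step shows a barrier that comes to 21.8 kcal/mol above the complex of the two partners, in electronic energy at ωB97M-V/def2-TZVP//B3LYP-D3(BJ)/def2-SVP in the gas phase. The same saddle point also shows a barrier that comes to 23.2 kcal/mol above the complex of the two partners, in free energy (harmonic, 1 M) at ωB97M-V/def2-TZVP//B3LYP-D3(BJ)/def2-SVP in the gas phase. Counted from the complex of the two partners the barrier in electronic energy at B3LYP-D3(BJ)/def2-SVP in the gas phase is 11.5 kcal/mol higher than counted from the separated molecules. The depth of the complex is no sharp number here: in a double-zeta basis close partners borrow each other's basis functions, and that lowers both the complex and the transition state by a few kcal/mol against the separated molecules.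

Now to where the step leads. The path shows a reaction energy of -39.6 kcal/mol between the minima at the two ends of the path, in electronic energy at ωB97M-V/def2-TZVP//B3LYP-D3(BJ)/def2-SVP in the gas phase. The geometry level has a reaction energy of -29.0 kcal/mol between the minima at the two ends of the path, in electronic energy at B3LYP-D3(BJ)/def2-SVP in the gas phase. The full step has a reaction energy of -49.7 kcal/mol between the separate, relaxed molecules of the two sides, in electronic energy at ωB97M-V/def2-TZVP//B3LYP-D3(BJ)/def2-SVP in the gas phase. The blind forecast of -42.0 kcal/mol for the reaction energy in electronic energy between the separate, relaxed molecules of the two sides at ωB97M-V/def2-TZVP//B3LYP-D3(BJ)/def2-SVP in the gas phase was 7.7 kcal/mol too high.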